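Two bonds have to be made in `c1ccc([N+:3](=[CH2:1])[O-:5])cc1.C1[CH:7]=[CH:6]1>>c1ccc([N:3]2[CH2:1][C@H:7]3C[C@H:6]3[O:5]2)cc1`, C1-C7 and O5-C6, while C1-N3 drops to a single bond and C7-C6 drops to a single bond. As drawn, from left to right, this step is a 1,3-dipolar cycloaddition of a nitrone to an alkene. The nitrone `[CH2:1]=[N+:3]([O-:5])c1ccccc1` brings three of the reacting atoms, in the chain C1, N3, O5. C1 is a methylene end, doubly bonded to N3 and carrying two hydrogens. N3 bears the formal positive charge and the phenyl group, its one substituent beyond the chain. O5 is bonded to N3 alone and bears the formal negative charge. The alkene partner `[CH:6]1=[CH:7]C1` is cyclopropene: C7 and C6 are joined by the double bond, each carries one hydrogen, and a methylene carbon bonded to both closes a ring of three atoms. That methylene carbon takes part in none of the bonds that change and carries no label. C7 and C6 are equivalent as drawn, so the labels alone tell which alkene carbon goes to which end of the nitrone: C1 bonds to C7, and O5 bonds to C6. The product `c1ccc([N:3]2[CH2:1][C@H:7]3C[C@H:6]3[O:5]2)cc1` holds a new ring of five atoms, made up of N3, C1, C7, C6 and O5, and this ring shares C7-C6 with the ring of three atoms. Both formal charges of the nitrone are gone. N3 keeps the phenyl group, C1 is now a methylene group between N3 and C7, and C7 and C6 are stereocentres, each with one hydrogen. Counted from the complex of the two partners: electronic energies, gas phase, geometries from B3LYP-D3(BJ)/def2-SVP throughout. From the separated molecules this step's barrier at B3LYP/def2-SVP reads 3.8 kcal/mol; they first bind to a complex 1.1 kcal/mol below them, and from that complex the barriers here are counted. The depth of the complex is no sharp number here: in a double-zeta basis close partners borrow each other's basis functions, and that lowers both the complex and the transition state by a few kcal/mol against the separated molecules. At B3LYP/def2-SVP this step's barrier is 4.9 kcal/mol, at B3LYP-D3(BJ)/def2-SVP 3.4 kcal/mol: a move by -1.5 kcal/mol. Over 386 steps of the class, computed alike, that change has a median of -2.1 kcal/mol; its middle eight tenths run from -3.4 kcal/mol to -1.1 kcal/mol: this step lies inside that span. Add the class's median to a barrier at B3LYP/def2-SVP: in eight of ten or more of these steps the sum lay within 1.3 kcal/mol of the barrier at B3LYP-D3(BJ)/def2-SVP; on a next step of the class allow for as much. For this step too the sum came within the allowance: 2.8 kcal/mol, 0.6 kcal/mol from its barrier at B3LYP-D3(BJ)/def2-SVP; taken as it is, the barrier at B3LYP/def2-SVP misses that at B3LYP-D3(BJ)/def2-SVP by 1.5 kcal/mol; this step is itself among the 386 steps counted.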